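`[H]/N=N\[C:7](=O)[CH2:4][CH2:3]C`

Two bonds have to break in this step, C3-H3 and C4-C7, and one bond, C7-H3, has to form. The drawn structures also show that C4-C3 rises to a double bond. The whole change reads `[H]/N=N\[C:7](=O)[CH2:4][CH2:3]C>>C[CH:3]=[CH2:4].[H]/N=N\[CH:7]=O`. In the reactant `[H]/N=N\[C:7](=O)[CH2:4][CH2:3]C` the acyl carbon C7 carries the diazene group and the propyl chain, joined through the methylene carbon C4. The hydrogen H3 sits on C3, the next carbon along the chain. Once H3 has passed to C7 and the chain has been released, propene `[CH2:4]=[CH:3]C` and the formyl diazene `[H]/N=N\[CH:7]=O` remain as separate molecules. At the saddle point the reacting atoms C7, C4, C3 and H3 form a ring of four atoms.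

The saddle point and the minima on both sides of it were optimised at B3LYP-D3(BJ)/def2-SVP; the remaining levels are single points on those geometries. What is open is a matter of numbers. How high is the barrier of this fragmentation? By how much does the value differ when another level is applied to the same stationary points? What part of it belongs to the dispersion term? A convention is needed before any energy is quoted: what follows is electronic energy at B3LYP-D3(BJ)/def2-SVP in the gas phase wherever nothing else is named, with each barrier counted from the minimum at the reactant end of the path.

The dispersion term is taken up at the outset: at B3LYP-D3(BJ)/def2-SVP, in electronic energy, the D3(BJ) dispersion term moves the barrier, counted from the minimum at the reactant end of the path, by 0.3 kcal/mol, which counts as about the same. For the change of both functional and basis set, in electronic energy in the gas phase, the change from B3LYP-D3(BJ)/def2-SVP to M06-2X/def2-TZVP//B3LYP-D3(BJ)/def2-SVP raises the barrier, counted from the minimum at the reactant end of the path, by 1.1 kcal/mol. For the remaining level, in electronic energy in the gas phase, the change from B3LYP-D3(BJ)/def2-SVP to ωB97M-V/def2-TZVP//B3LYP-D3(BJ)/def2-SVP raises the barrier, counted from the minimum at the reactant end of the path, by 2.6 kcal/mol.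

The barriers themselves can then be set out in that order of levels: with the saddle point and the minima on both sides kept as optimised at B3LYP-D3(BJ)/def2-SVP, the barrier in electronic energy above the minimum at the reactant end of the path in the gas phase comes to 73.3 kcal/mol at B3LYP-D3(BJ)/def2-SVP, 73.6 kcal/mol at B3LYP/def2-SVP, 74.4 kcal/mol at M06-2X/def2-TZVP and 75.9 kcal/mol at ωB97M-V/def2-TZVP.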